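Let us put the step on the board: `O=C1CC[N+:4](=[CH2:2])[N-:5]1.C/[CH:1]=[CH:3]/CO>>C[C@H:1]1[N:5]2C(=O)CC[N:4]2[CH2:2][C@@H:3]1CO`. The first molecule is a five-membered ring with a carbonyl group. N4 and N5 are bonded to each other in that ring. N5 carries the negative charge and stands next to the carbonyl carbon, while N4 carries the positive charge and holds the exocyclic methylene carbon C2 by a double bond. In the alkene, C1 bears a methyl group and C3 bears a hydroxymethyl group, and the two groups stand trans across the double bond as drawn. Across the arrow, C2-C3 forms and N5-C1 forms, while C2-N4 drops to a single bond and C1-C3 drops to a single bond. The product is two five-membered rings fused at a nitrogen-nitrogen bond.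

As drawn, from left to right, this step is a 1,3-dipolar cycloaddition of an azomethine imine to an alkene.

How high should the climb be? The forecaster reasoned that an alkene with no conjugating or electron-withdrawing group would bring no strong polarisation to lower the barrier. The forecaster argued that a dipole with its negative charge delocalised into the carbonyl would be less reactive than a simple azomethine ylide. For the overall energy, the forecaster reasoned that trading one pi bond and the dipole for two sigma bonds would be strongly downhill. It expected lost delocalisation in the dipole and the fused framework to temper that.

We need a convention here: energies are given in electronic energy at ωB97M-V/def2-TZVP//B3LYP-D3(BJ)/def2-SVP in the gas phase and a barrier is counted from the separated molecules, unless something else is named. For this exo saddle point, the calculation lands on a barrier that comes to 8.4 kcal/mol in electronic energy above the separated molecules at ωB97M-V/def2-TZVP//B3LYP-D3(BJ)/def2-SVP in the gas phase. The blind forecast of 19.0 kcal/mol for the barrier in electronic energy above the separated molecules at ωB97M-V/def2-TZVP//B3LYP-D3(BJ)/def2-SVP in the gas phase was 10.6 kcal/mol too high.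

Let us look at the same saddle point once more. The calculation also arrives at a barrier that comes to 16.7 kcal/mol in electronic energy above the complex of the two partners at ωB97M-V/def2-TZVP//B3LYP-D3(BJ)/def2-SVP in the gas phase. How far apart do the two zeros lie? Counted from the complex of the two partners the barrier in electronic energy at B3LYP-D3(BJ)/def2-SVP in the gas phase is 11.2 kcal/mol higher than counted from the separated molecules. The depth of the complex is no sharp number here: in a double-zeta basis close partners borrow each other's basis functions, and that lowers both the complex and the transition state by a few kcal/mol against the separated molecules.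

Now we keep the geometries and change the method. The barrier in electronic energy above the separated molecules in the gas phase, always with the saddle point and the minima on both sides as optimised at B3LYP-D3(BJ)/def2-SVP, comes to 3.2 kcal/mol at B3LYP-D3(BJ)/def2-SVP, 3.3 kcal/mol at B3LYP-D3(BJ)/6-31G(d), 6.4 kcal/mol at M06-2X/6-311+G(d,p), 6.6 kcal/mol at PBE0-D3(BJ)/def2-TZVP and 8.4 kcal/mol at ωB97M-V/def2-TZVP. One comparison at a time, with B3LYP-D3(BJ)/def2-SVP as the reference, B3LYP-D3(BJ)/6-31G(d)//B3LYP-D3(BJ)/def2-SVP moves the barrier, counted from the separated molecules, by no more than 0.1 kcal/mol, in electronic energy in the gas phase: the two values count as about the same. Next, with B3LYP-D3(BJ)/def2-SVP as the reference, M06-2X/6-311+G(d,p)//B3LYP-D3(BJ)/def2-SVP gives a barrier, counted from the separated molecules, that is 3.2 kcal/mol higher, in electronic energy in the gas phase. Then, with B3LYP-D3(BJ)/def2-SVP as the reference, PBE0-D3(BJ)/def2-TZVP//B3LYP-D3(BJ)/def2-SVP gives a barrier, counted from the separated molecules, that is 3.4 kcal/mol higher, in electronic energy in the gas phase.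

Last come the solvent shifts. For one solvent we have two models: going from the gas phase to a conductor-like polarizable continuum model of toluene at B3LYP-D3(BJ)/def2-SVP, in electronic energy, raises the barrier, counted from the separated molecules, by 2.8 kcal/mol, and going from the gas phase to the SMD (solvation model based on density) continuum model of toluene at B3LYP-D3(BJ)/def2-SVP, in electronic energy, raises the barrier, counted from the separated molecules, by 2.9 kcal/mol. For the other solvent we have the same pair: going from the gas phase to a conductor-like polarizable continuum model of acetonitrile at B3LYP-D3(BJ)/def2-SVP, in electronic energy, raises the barrier, counted from the separated molecules, by 5.4 kcal/mol, and going from the gas phase to the SMD (solvation model based on density) continuum model of acetonitrile at B3LYP-D3(BJ)/def2-SVP, in electronic energy, raises the barrier, counted from the separated molecules, by 5.3 kcal/mol.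

Where does the step lead? The path shows a -31.5 kcal/mol reaction energy in electronic energy between the minima at the two ends of the path at B3LYP-D3(BJ)/def2-SVP in the gas phase. The step also carries a -37.0 kcal/mol reaction energy in electronic energy between the minima at the two ends of the path at ωB97M-V/def2-TZVP//B3LYP-D3(BJ)/def2-SVP in the gas phase. We also find a -46.4 kcal/mol reaction energy in electronic energy between the separate, relaxed molecules of the two sides at ωB97M-V/def2-TZVP//B3LYP-D3(BJ)/def2-SVP in the gas phase. The blind forecast of -33.0 kcal/mol for the reaction energy in electronic energy between the separate, relaxed molecules of the two sides at ωB97M-V/def2-TZVP//B3LYP-D3(BJ)/def2-SVP in the gas phase was 13.4 kcal/mol too high.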